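The structures as drawn, `C[Si](C)(C)[C:4]1=[CH:7][C@@H:5]2[O:6][C:11](=O)[C@H:1]1[CH:2]=[C:9]2Br>>C[Si](C)(C)[c:4]1[cH:7][cH:5][c:9](Br)[cH:2][cH:1]1.O=[C:11]=[O:6]`, place a trimethylsilyl group on C4 and a bromine on C9. C4 is bonded to C1, and C9 is bonded to C5. An ester unit bridges the six-membered carbon ring: C11 carries the carbonyl oxygen and joins C1, while O6 joins C5. Two bonds break, C1-C11 and C5-O6. The six carbons C1, C2, C9, C5, C7 and C4 remain as a benzene ring, and C11 leaves with O6 as carbon dioxide.

As drawn, from left to right, this step is a retro-Diels-Alder loss of carbon dioxide from the bicyclic adduct of a 2-pyrone and an alkyne.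

The forecaster reasoned that the trimethylsilyl group and the bromine would neither help nor hinder the barrier strongly. It reasoned that carbon dioxide would be a very stable fragment and that the gain of the benzene ring would be felt early along the path. Both factors were expected to ease the climb. The forecaster expected the new benzene ring and the two carbon-oxygen double bonds of carbon dioxide to outweigh the loss of one carbon-oxygen and one carbon-carbon single bond. The step should then run strongly downhill.

Barriers are counted from the reactant at its lowest located minimum; unless something else is named they are given in electronic energy, in the gas phase, at ωB97M-V/def2-TZVP//B3LYP-D3(BJ)/def2-SVP. The calculation gives a barrier of 20.4 kcal/mol in electronic energy above the reactant at its lowest located minimum at ωB97M-V/def2-TZVP//B3LYP-D3(BJ)/def2-SVP in the gas phase. The blind forecast of 27.0 kcal/mol for the barrier in electronic energy above the reactant at its lowest located minimum at ωB97M-V/def2-TZVP//B3LYP-D3(BJ)/def2-SVP in the gas phase lies 6.6 kcal/mol over the calculated value.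

Zero-point energy comes next, with a barrier of 18.7 kcal/mol in electronic energy with zero-point energy above the reactant at its lowest located minimum at ωB97M-V/def2-TZVP//B3LYP-D3(BJ)/def2-SVP in the gas phase. Enthalpy brings a barrier of 18.7 kcal/mol in enthalpy above the reactant at its lowest located minimum at ωB97M-V/def2-TZVP//B3LYP-D3(BJ)/def2-SVP in the gas phase. The harmonic treatment of free energy shows a barrier of 18.8 kcal/mol in free energy (harmonic, 1 atm) above the reactant at its lowest located minimum at ωB97M-V/def2-TZVP//B3LYP-D3(BJ)/def2-SVP in the gas phase. The treatment of low modes after Grimme brings a barrier of 18.6 kcal/mol in free energy (low modes after Grimme, 1 atm) above the reactant at its lowest located minimum at ωB97M-V/def2-TZVP//B3LYP-D3(BJ)/def2-SVP in the gas phase.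

The standard state of a free energy names the pressure or concentration at which each species is counted, and for a dissolved species that is a fixed concentration. On the concentration scale, the harmonic treatment shows a barrier of 18.8 kcal/mol in free energy (harmonic, 1 M) above the reactant at its lowest located minimum at ωB97M-V/def2-TZVP//B3LYP-D3(BJ)/def2-SVP in the gas phase. The low-mode treatment shows a barrier of 18.6 kcal/mol in free energy (low modes after Grimme, 1 M) above the reactant at its lowest located minimum at ωB97M-V/def2-TZVP//B3LYP-D3(BJ)/def2-SVP in the gas phase.

From where is the climb counted? The end of the path offers a zero of its own, with a barrier of 20.4 kcal/mol in electronic energy above the minimum at the reactant end of the path at ωB97M-V/def2-TZVP//B3LYP-D3(BJ)/def2-SVP in the gas phase.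

Where does the step lead? The path ends with a reaction energy of -45.3 kcal/mol in electronic energy between the minima at the two ends of the path at ωB97M-V/def2-TZVP//B3LYP-D3(BJ)/def2-SVP in the gas phase. The same path shows a reaction energy of -50.9 kcal/mol in electronic energy between the minima at the two ends of the path at B3LYP-D3(BJ)/def2-SVP in the gas phase. The two sides show a reaction energy of -41.7 kcal/mol in electronic energy between the separate, relaxed molecules of the two sides at ωB97M-V/def2-TZVP//B3LYP-D3(BJ)/def2-SVP in the gas phase. The blind forecast of -38.0 kcal/mol for the reaction energy in electronic energy between the separate, relaxed molecules of the two sides at ωB97M-V/def2-TZVP//B3LYP-D3(BJ)/def2-SVP in the gas phase lies 3.7 kcal/mol over the calculated value.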